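`Br/[CH:8]=[CH:4]/[CH:9]=[CH2:7].CC/[CH:1]=[CH:5]/C=O>>CC[C@@H:1]1[C@@H:8](Br)[CH:4]=[CH:9][CH2:7][C@H:5]1C=O`

`Br/[CH:8]=[CH:4]/[CH:9]=[CH2:7].O=C/[CH:5]=[CH:1]/C(F)(F)F>>O=C[C@H:5]1[CH2:7][CH:9]=[CH:4][C@@H:8](Br)[C@@H:1]1C(F)(F)F`

The two reactions shown share their class: either one, taken from left to right as drawn, is a Diels-Alder reaction.

One group is changed between the two reactions: the ethyl member has an ethyl group on C1, and the trifluoromethyl member has a trifluoromethyl group there. In both members, the left-hand side holds two separate molecules. One is an open chain of four carbons in the order C8, C4, C9, C7, with bromine on C8 and a methylene end at C7. Its double bonds are C4-C8 and C7-C9. The other molecule has a C5-C1 double bond, with a formyl group on C5 and the changed group on C1. The right-hand side of each member is one molecule, built on a ring of six carbons: C1, C8, C4, C9, C7 and C5. It has two bonds that the left-hand side lacks, C7-C5 and C8-C1. The three carbon-carbon double bonds of the left-hand side are gone: C4-C8, C7-C9 and C5-C1 each drop to a single bond, and C9-C4 rises to a double bond. The changed group sits directly on C1, an atom whose bonds change. On the left-hand side, C1 is a doubly bonded carbon; on the right-hand side, it is a ring carbon at one end of the new C8-C1 bond.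

Which member has the lower, that is the more negative, reaction energy is said only for differences above 1.0 kcal/mol; reactants and products keep the structures optimised at B3LYP-D3(BJ)/def2-SVP, at whichever level their energy is computed; gas phase and electronic energy are common to the four reaction energies; either member's reaction energy is a difference between the separate, relaxed molecules of the two sides: right-hand side less left-hand side.

For the reaction energy at M06-2X/def2-TZVP the calculation returns -41.4 kcal/mol for the ethyl member and -44.8 kcal/mol for the trifluoromethyl member; the trifluoromethyl member's reaction energy is the lower of the two, by 3.4 kcal/mol.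

The ethyl member's reaction energy at ωB97M-V/def2-TZVP amounts to -43.9 kcal/mol, the trifluoromethyl member's to -47.1 kcal/mol; the trifluoromethyl member's reaction energy is the lower of the two, by 3.2 kcal/mol.

The difference, the trifluoromethyl member's reaction energy less the ethyl member's, is what a formal exchange would cost or give: the trifluoromethyl member's reaction forwards together with the ethyl member's backwards.

The ethyl member's reaction energy shifts by -2.5 kcal/mol between M06-2X/def2-TZVP and ωB97M-V/def2-TZVP; the trifluoromethyl member's shifts by -2.3 kcal/mol; with its sign, the difference is -3.4 kcal/mol before and -3.2 kcal/mol after the change, 0.2 kcal/mol apart.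

Within the class (3,579 counted pairs from 3,823 reactions), the median shift of a reaction energy is 2.6 kcal/mol in size, the median change of a difference 0.2 kcal/mol; eight in ten differences change by 0.4 kcal/mol or less; 2,149 pairs can be ranked at M06-2X/def2-TZVP, and at ωB97M-V/def2-TZVP the ranking is unchanged in 2,058, reversed in none and lost, as too close, in 91; this pair is part of that count.

In the case of one more pair from this class, the difference at M06-2X/def2-TZVP serves as the estimate at ωB97M-V/def2-TZVP, to within 0.4 kcal/mol eight times out of ten; of the 2,149 ranked pairs the ranking survives in 2,058; one reaction energy alone shifts by 2.6 kcal/mol in the median, at least double the 0.2 kcal/mol of a difference; whether either level is right in itself, these counts do not say.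

Held against that rule, this pair's difference changes by 0.2 kcal/mol, within the rule's 0.4 kcal/mol; the trifluoromethyl member stays the lower member, at M06-2X/def2-TZVP and at ωB97M-V/def2-TZVP.

How often such an estimate holds was counted on some computed cases of the class; for further cases it may hold less often.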